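`CC[C:3](=[C:1]=[O:5])[C:9](C)=[O:2].CO[C:8]#[CH:10]`

As drawn, C3 of the alpha-oxoketene `CC[C:3](=[C:1]=[O:5])[C:9](C)=[O:2]` carries an ethyl group and an acetyl group, whose carbonyl carbon is C9 and whose oxygen is O2; C3 is also doubly bonded to the ketene carbon C1, which is doubly bonded to O5. In the alkyne `CO[C:8]#[CH:10]` a methoxy group sits on C8, and the end carbon C10 bears one hydrogen. The other side holds one molecule, `CC[c:3]1[c:1](=[O:5])[c:8](OC)[cH:10][o:2][c:9]1C`.

The step drawn here, read from left to right, is a [4+2] cycloaddition of an alpha-oxoketene with an alkyne to a 4H-pyran-4-one.

Two bonds are new on the product side: O2-C10 joins the acetyl oxygen to the hydrogen-bearing alkyne carbon, and C1-C8 joins the ketene carbon to the methoxy-bearing alkyne carbon. No pair of atoms bonded on the left stands apart on the right. C3-C1 drops to a single bond, and C9-C3 rises to a double bond. O2-C9 drops to a single bond, and C10-C8 drops from a triple to a double bond. The product contains a six-membered ring with one oxygen in it. In that ring, C1 is the carbonyl carbon, with O5 as its oxygen, and C8 stands next to it; C10 stands next to the ring oxygen O2, and C9 bears the methyl group of the former acetyl group.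

Only the level of the energy changes: the geometries are those of B3LYP-D3(BJ)/def2-SVP; each reaction energy is taken between the separate, relaxed molecules of the two sides; electronic energies in the gas phase are used throughout. The reaction energy of this step is -67.4 kcal/mol at B3LYP-D3(BJ)/def2-SVP, -59.1 kcal/mol at B3LYP-D3(BJ)/def2-TZVP; that is a shift of +8.3 kcal/mol. In this class, with 277 steps counted, the shift has a median of +7.7 kcal/mol, eight of ten from +7.0 kcal/mol to +8.8 kcal/mol; among those counted, this step lies inside that span. Given a further step of the class, add 7.7 kcal/mol to its reaction energy at B3LYP-D3(BJ)/def2-SVP to estimate the one at B3LYP-D3(BJ)/def2-TZVP, allowing 1.1 kcal/mol, as far as that span reaches from the median; that margin is on the change of level alone. Worked on this step, -67.4 kcal/mol plus 7.7 kcal/mol makes -59.7 kcal/mol; the calculation at B3LYP-D3(BJ)/def2-TZVP has -59.1 kcal/mol; 0.6 kcal/mol apart, inside the margin.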